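`O=[C:2]=[CH:3]Cl.FC[CH:9]=[O:1]`

How does the group on C3 of a ketene change the barrier when that ketene adds to an aldehyde?

Good question, and the drawings are the place to begin. Look at the four ketenes: the chloro member `O=[C:2]=[CH:3]Cl`, the bromo member `O=[C:2]=[CH:3]Br`, the fluoro member `O=[C:2]=[CH:3]F` and the methyl member `C[CH:3]=[C:2]=O`. Each has the same row of three atoms: an oxygen, then C2, then C3. C2 bears nothing but its two double bonds. C3 carries one hydrogen and the group that varies. The partner is the same aldehyde in all four, `[O:1]=[CH:9]CF`. Its carbonyl carbon C9 carries one hydrogen and a fluoromethyl group, and its carbonyl oxygen is O1. The varied group sits directly on a reacting atom, right next to C2.

Now read the whole change, written here for the chloro member: `O=[C:2]=[CH:3]Cl.FC[CH:9]=[O:1]>>O=[C:2]1[C@@H:3](Cl)[C@@H:9](CF)[O:1]1`. The new bonds are C3-C9 and C2-O1. Read from left to right, O1 ends up on C2 and C9 ends up on C3, one partner for each carbon of the ketene. C3-C2 drops to a single bond, and C9-O1 drops to a single bond. The product, `O=C1O[C@H](CF)[C@@H]1Cl` for the chloro member, is a four-membered ring of three carbons and one oxygen.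

The members fall into two groups as drawn. In the chloro, bromo and fluoro members a halogen is bonded to C3. In the methyl member a carbon is bonded to C3. Keep these two groups in mind as we go on.

It is worth hearing first what a forecaster expected from these structures. The forecaster reasoned that the one group on C3 would set the barrier, and that C3 would take up negative charge as the new carbon-oxygen bond formed. It reasoned that groups pulling electron density out of the ketene would make C2 more electrophilic and would ease the charge at C3. It expected the halogens to do this. It expected a methyl group to feed density into the ketene and to offer no help to the charge at C3. The forecaster argued that the inductive pull would weaken from fluorine through chlorine to bromine. It thought that the same order would apply to how far the halogen unsettles the free ketene; it reasoned that this would lift the starting point and shrink the barrier. The forecaster argued that lone-pair donation from fluorine into C3 would mainly unsettle the reactant; it reasoned that this would reinforce the order. The forecaster judged that the barrier would climb from the fluoro member through the chloro and bromo members to the methyl member.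

Now to the calculation. One convention comes first: unless something else is named, an energy here is an electronic energy at ωB97M-V/def2-TZVP on geometries from B3LYP-D3(BJ)/def2-SVP in the gas phase, and a barrier is counted from the separated molecules. On the four barriers themselves, the blind forecast that the barriers would rise in the order the fluoro member, the chloro member, the bromo member and the methyl member holds: in rising order of the barrier in electronic energy above the separated molecules at ωB97M-V/def2-TZVP//B3LYP-D3(BJ)/def2-SVP in the gas phase: the fluoro member, 12.6 kcal/mol; the chloro member, 18.2 kcal/mol; the bromo member, 19.4 kcal/mol; the methyl member, 22.2 kcal/mol. The series covers a range of 9.6 kcal/mol between the lowest and the highest value of the barrier in electronic energy above the separated molecules at ωB97M-V/def2-TZVP//B3LYP-D3(BJ)/def2-SVP in the gas phase in the series.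

Four barriers in a row invite a further question: what else changes from member to member along with them? Hold each new order up against the barriers as you read it. The first quantity to lay beside them is the reaction energy. In the calculation, in rising order of the reaction energy in electronic energy between the separate, relaxed molecules of the two sides at ωB97M-V/def2-TZVP//B3LYP-D3(BJ)/def2-SVP in the gas phase: the fluoro member, -45.2 kcal/mol; the chloro member, -38.5 kcal/mol; the bromo member, -37.0 kcal/mol; the methyl member, -35.4 kcal/mol. Does the reaction energy go along with the barrier here?

Among the four members, the reaction energy between the separate, relaxed molecules of the two sides rises with the barrier in electronic energy above the separated molecules at ωB97M-V/def2-TZVP//B3LYP-D3(BJ)/def2-SVP in the gas phase.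

Now we go to the transition state itself. One more convention is needed there: by bond order is meant the Wiberg bond order in the IAO basis, by charge the IAO charge, at B3LYP-D3(BJ)/def2-SVP. The transition state is early in all four members.

Begin with the carbon that carries the varied group: in rising order of the charge on C3 at the transition state: the bromo member, -0.37 e; the chloro member, -0.31 e; the methyl member, -0.27 e; the fluoro member, -0.02 e. Does the charge on C3 go along with the barrier?

Among the four members, in four of the six pairs that differ in both, the lower barrier in electronic energy above the separated molecules at ωB97M-V/def2-TZVP//B3LYP-D3(BJ)/def2-SVP in the gas phase goes with the less negative charge on C3 at the transition state, in the other two with the more negative: the two do not go one way together.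

C2 and O1 are the two atoms of the other new bond. In rising order of the charge on C2 at the transition state: the fluoro member, 0.42 e; the chloro member, 0.45 e, and the bromo member, 0.46 e, and the methyl member, 0.46 e, about the same. In rising order of the charge on O1 at the transition state: the methyl member, -0.46 e; the bromo member, -0.43 e, and the chloro member, -0.42 e, and the fluoro member, -0.41 e, about the same. For the aldehyde carbon, the optimised structures carry 0.22 e on C9 at the transition state of the chloro member and 0.23 e on C9 at the transition state of the bromo member. The remaining two are 0.22 e on C9 at the transition state of the fluoro member and 0.22 e on C9 at the transition state of the methyl member.

From charges we turn to distances, taking the new bond to oxygen to begin with. The calculation has a C2-O1 distance of 1.88 Å at the transition state of the chloro member and a C2-O1 distance of 1.90 Å at the transition state of the bromo member. The other two members show a C2-O1 distance of 1.92 Å at the transition state of the fluoro member and a C2-O1 distance of 1.92 Å at the transition state of the methyl member. Bond by bond, C2-O1 and C3-C9 are about equally far along at the transition state of the chloro member, and at the transition state of the bromo member, C3-C9 and C2-O1 are about equally far along. At the transition state of the fluoro member, C2-O1 and C3-C9 are about equally far along, and C3-C9 and C2-O1 are about equally far along at the transition state of the methyl member.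

That leaves C3-C9, the new bond at the carbon with the varied group. Across the optimised structures, in rising order of the length of C3-C9 at the transition state: the methyl member, 2.19 Å, and the bromo member, 2.21 Å, about the same; the chloro member, 2.25 Å; the fluoro member, 2.31 Å. And the C3-C9 distance at the transition state, does it go along with the barrier?

Among the four members, in every pair that differs in both, the lower barrier in electronic energy above the separated molecules at ωB97M-V/def2-TZVP//B3LYP-D3(BJ)/def2-SVP in the gas phase goes with the longer C3-C9 distance at the transition state; in one further pair the barrier differs though that distance does not.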